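What has to happen in the reaction `CCC[C:6]1=[CH:7][CH2:8][N:9]=[N:4][CH2:3]1>>CCC[C:6]([CH:7]=[CH2:8])=[CH2:3].[N:9]#[N:4]`, and how high is the barrier?

Start with the bonds. Two have to break, C8-N9 and C3-N4, and these are the only links between the ring's carbon atoms and its nitrogen atoms. None is made between atoms that were apart: every pair bonded in the products is already a bonded pair in `CCCC1=CCN=NC1`. The rest of the work is a change of bond order among neighbours.

Take the ring as drawn. It has six members, running C3, N4, N9, C8, C7, C6 and back to C3. The propyl chain stands on C6, and C7 carries one hydrogen. C3 and C8 are methylene carbons, each held between a ring carbon and a ring nitrogen. The ring holds two double bonds, C7-C6 between two carbons and N4-N9 between the two nitrogens.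

Now follow the nitrogen end. N4 parts from C3 and N9 parts from C8, and N4-N9 rises to a triple bond. A molecule of dinitrogen, `N#N`, leaves the ring.

Next, the carbon end. C3 and C8 each have a bond to replace, and each finds it at its ring neighbour: C6-C3 rises to a double bond and C8-C7 rises to a double bond. C6 carries bonds to the propyl chain, C7 and C3, and C7 carries bonds to its hydrogen, C6 and C8, so the carbons have room for one double bond at each of them, and C7-C6 drops to a single bond. The four carbons C3, C6, C7 and C8 now form a chain with a double bond at each end and a single bond in the middle: the diene `[CH2:8]=[CH:7][C:6](=[CH2:3])CCC`, with the propyl chain still on C6.

All of this belongs to a single step, and the height of that step is the energy of one saddle point between the ring and the two products.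

Energies are electronic, at B3LYP-D3(BJ)/def2-SVP; the barrier is counted from the minimum at the reactant end of the path; each number in a solvent rests on single points at the gas-phase geometries and is set against the gas phase; 0.5 kcal/mol or less counts as about the same.

For the loss of dinitrogen from this ring the calculation finds a barrier of 10.4 kcal/mol in the gas phase.

For acetonitrile, the conductor-like model raises the barrier by 2.1 kcal/mol; SMD raises it by 2.8 kcal/mol.

For toluene, the conductor-like model raises the barrier by 1.1 kcal/mol; SMD raises it by 1.6 kcal/mol.

Of the two solvents in the conductor-like model, acetonitrile gives the higher barrier, by 1.0 kcal/mol.

The charges are IAO charges.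

The labelled atoms are the ring atoms as drawn, C3, N4, N9, C8, C7 and C6; at them C8-N9 breaks, C3-N4 breaks, C8-C7 rises to a double bond, C6-C3 rises to a double bond, N4-N9 rises to a triple bond and C7-C6 drops to a single bond.

At the transition state the labelled atoms bear about as much charge, signs aside, as at the reactant end of the path.

In every 100 steps computed alike whose labelled atoms bear about as much charge, signs aside, at the transition state, acetonitrile in the conductor-like model lowers the barrier in 54, raises it in 13 and leaves it about the same in 33: this step belongs to the 13 with the higher barrier; in SMD acetonitrile raises this step's barrier.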